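`[Pd+:6](<-[P:3](C)(C)C)(<-[P:5](C)(C)C)[CH2:4][CH2:1]c1c(C(=O)OCN2C(=O)c3ccccc3S2(=O)=O)c(ccc1)Cl`

Both trimethylphosphine groups stay on the metal through this step, and the aryl ring stays on C1 with its ester and chlorine. The ester sits on the ring carbon beside the bond to C1, and the chlorine sits on the next carbon along. From the ester oxygen, a methylene leads to the nitrogen of a benzene-fused ring that also holds a carbonyl and a sulfonyl group. A student asks: what does it cost H1 to cross from C1 to Pd6? Here is the step: `[Pd+:6](<-[P:3](C)(C)C)(<-[P:5](C)(C)C)[CH2:4][CH2:1]c1c(C(=O)OCN2C(=O)c3ccccc3S2(=O)=O)c(ccc1)Cl>>[PdH+:6]<-1(<-[P:5](C)(C)C)(<-[P:3](C)(C)C)<-[CH2:4]=[CH:1]1c1cccc(c1C(=O)OCN1S(c2c(C1=O)cccc2)(=O)=O)Cl`. What happens here is the loss of a beta hydrogen from a cationic palladium alkyl to the metal. An arrow shows a ligand atom that lends electrons to the metal, and arrows from neighbouring carbons stand together for one side-on hold. A neural network potential named OrbMol v2 produced geometries and energies. At the start Pd6 carries two trimethylphosphine ligands. Pd6 also carries the chain through C4, which leads on to C1, and C1 bears H1 and the aryl ring. The system holds a single positive charge in all, and the counterion was left out. By the drawing, Pd6-H1 forms, and C1-H1 breaks; C1 joins Pd6 as part of the bound alkene. The drawing omits it, but at the start H1 and C1 are already held by Pd6, an agostic contact. At the start C4 stands across Pd6 from P5, at the end the former H1 from P3, and no rearranged form was computed.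

The forecaster saw the kind of step, the drawing and a short note on the start, and no number. It reasoned that a cationic, electron-poor metal alkyl whose C1-H1 bond already leaned onto the metal had paid for much of the cleavage in advance, leaving only a short slide of H1 and a small barrier. It then weighed the phosphines, strong donors that made the metal less hungry for the agostic bond yet helped it hold a hydride. With the new hydride facing P3 and the alkene facing P5, it judged the pairing unfavourable and placed the product slightly above the start. It thought the aryl group pulled both ways, offering a styrene-like alkene while the ortho ester and its neighbouring chlorine twisted the ring away from that alkene and added crowding. The remote saccharin-derived ester seemed to matter little, apart from a possible weak contact between a carbonyl and the cation. It settled on a fairly late saddle, with the metal-hydrogen distance near its final value and the C1-H1 bond well stretched.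

Now the calculation, which answers the student. OrbMol v2 aims to copy ωB97M-V/def2-TZVPD; a small network taught at that level on like steps corrected its electronic energies. The electronic energies hold no zero-point energy, and a hydrogen moves in this step. The scale is gas-phase electronic energy, from the starting form. The crossing of H1 takes a 4.7 kcal/mol barrier. A single initial conformer lies behind the barrier. The guess for the barrier, 5.0 kcal/mol, came out 0.3 kcal/mol too high. The step ends 3.1 kcal/mol above its start. For the end minus the start the guess stood at 2.5 kcal/mol, 0.6 kcal/mol too low. In one direction, forward or back, the barrier is near the error of the method.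

From here on, the start is the first minimum and the end is the second minimum, with the transition state between them. Begin with the chain that becomes the alkene. Pd6-C1 goes from 2.35 Å in the first minimum to 2.28 Å at the saddle. At the saddle point Pd6-C4 reads 2.15 Å; it is 2.03 Å in the first minimum and 2.29 Å in the second minimum. At the transition state C4-C1 stands at 1.41 Å; it is 1.50 Å in the first minimum and 1.36 Å in the second minimum. Next come the phosphines. In the first minimum Pd6-P3 is 2.26 Å, at the saddle point 2.34 Å, in the second minimum 2.39 Å. Pd6-P5 is 2.37 Å in the first minimum, 2.31 Å at the saddle and 2.27 Å in the second minimum. Last, follow the travelling hydrogen itself. C1-H1 moves from 1.18 Å in the first minimum to 1.68 Å at the saddle point. The guess for C1-H1 in the transition structure, 1.50 Å, ended up 0.18 Å too short. Pd6-H1 goes from 1.59 Å at the transition state to 1.56 Å in the second minimum. On Pd6-H1 at the transition state the forecaster said 1.63 Å, which is 0.04 Å too long.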